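The groups on the reacting atoms can be taken straight from the drawing: `CN(C)[C:5]([O:9][C@@H:4](C(N)=O)[CH:6]=[CH2:1])=[CH2:7]>>CN(C)[C:5](=[O:9])[CH2:7][CH2:1]/[CH:6]=[CH:4]/C(N)=O`. As drawn, from left to right, this step is a Claisen-type [3,3]-sigmatropic rearrangement of an allyl vinyl or allyl aryl ether, sulfide or amine. In the reactant, the six-atom stretch C7, C5, O9, C4, C6, C1 has a carbon-carbon double bond at each end. C5 carries a dimethylamino group, O9 and the methylene carbon C7. O9 links C5 to C4. C4 is a stereocentre and carries one hydrogen, a carboxamide group and a vinyl group made up of C6 and the methylene carbon C1. The two methylene ends, C7 and C1, are the atoms that meet: the C7-C1 bond forms. O9-C4 breaks. C5-O9 rises to a double bond and C7-C5 drops to a single bond. C4-C6 rises to a double bond and C6-C1 drops to a single bond. The product is an open chain with an amide at each end. C5 is the carbonyl carbon of a dimethylamide group, with O9 as its carbonyl oxygen. C7 and C1 are two linked methylene carbons between C5 and C6. C4, a stereocentre in the reactant, is an alkene carbon in the product, and its carboxamide group is drawn trans to C1 across the C4-C6 double bond. Reaction energies are differences between the reactant and the product, each at its lowest located minimum; the comparison is of electronic energies in the gas phase; both levels are run on one set of geometries, from B3LYP-D3(BJ)/def2-SVP. The reaction energy of this step is -32.9 kcal/mol at M06-2X/def2-TZVP, -34.6 kcal/mol at ωB97M-V/def2-TZVP, a shift of -1.7 kcal/mol. Within the class, over 2,197 counted steps, the same change of level shifts the reaction energy by -2.6 kcal/mol in the median, by -3.4 kcal/mol to -1.4 kcal/mol in eight of ten; this step is among those counted and lies inside that span. With a further step of this class in hand, the estimate of the reaction energy at ωB97M-V/def2-TZVP is the value at M06-2X/def2-TZVP less 2.6 kcal/mol; 1.2 kcal/mol is the margin, that span's farthest reach from its median; that margin is on the change of level alone. For this step the rule yields -32.9 kcal/mol less 2.6 kcal/mol, that is -35.5 kcal/mol; the calculation at ωB97M-V/def2-TZVP has -34.6 kcal/mol; the difference, 0.9 kcal/mol, is inside the margin.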